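On acetic acid, `C[C:3](=[O:7])O`, the carbonyl carbon C3 bears a methyl group and a hydroxyl group besides its double bond to O7; on guanidine, `[NH:6]=[C:2](N)N`, the central carbon C2 bears two amino groups besides its double bond to the imine nitrogen N6, which itself carries one hydrogen: `C[C:3](O)=[O:7].N[C:2](N)=[NH:6]>>C[C@:3]1(O)[O:7][C:2](N)(N)[NH:6]1`. A class here gathers steps in which the same bonds change; in this step a carbon-nitrogen bond forms, a carbon-oxygen bond forms, a carbon-nitrogen double bond becomes a single bond and a carbon-oxygen double bond becomes a single bond; its fellow members are steps that start from two molecules, from a public data set, recomputed here. Membership goes by the changing bonds and by which of them share an atom, not by what else the molecules bear; the largest member has 9 non-hydrogen atoms. Four atoms take part: C3 and O7 from the acid, C2 and N6 from guanidine. In the reactants each of the two carbons has three neighbours: C3 has one carbon and two oxygens, C2 has three nitrogens. C3-N6 forms between the carbon of the acid and the nitrogen of guanidine, and O7-C2 forms between the oxygen of the acid and the carbon of guanidine. C3-O7 drops to a single bond, and C2-N6 drops to a single bond. The product, `C[C@@:3]1(O)[NH:6][C:2](N)(N)[O:7]1`, is one molecule with a new ring through C3, O7, C2 and N6. C3 now bears the methyl group, the hydroxyl group, O7 and N6, four different groups, and the product is drawn as one stereoisomer at that centre. C2 now bears two amino groups, O7 and N6. O7 and N6 each link C3 to C2, and N6 bears one hydrogen. The two barriers are taken from the separated molecules; one level serves throughout, B3LYP-D3(BJ)/def2-SVP, for geometries and harmonic frequencies too; free energies are for ideal gases at 1 atm each, 298.15 K; in this class two molecules meet at the saddle point. From electronic to Gibbs free energy a barrier adds three changes: zero-point energy, thermal enthalpy, and entropy times minus the temperature. This step has an electronic barrier of 28.0 kcal/mol; in free energy it stands at 42.7 kcal/mol: a correction of +14.7 kcal/mol. Two molecules become one unit at the saddle point, so free motion turns into vibration: the entropy term alone comes to +14.5 kcal/mol. Among 46 steps of this class the correction runs from +12.8 kcal/mol to +15.1 kcal/mol in four cases of five, with +14.1 kcal/mol as its median; the step told here lies inside that range. The rule to carry over: electronic barrier plus 14.1 kcal/mol gives the barrier in free energy, within 1.3 kcal/mol for at least four in five counted steps. The rule's answer for this step is 42.1 kcal/mol, the calculated barrier 42.7 kcal/mol; they part by 0.6 kcal/mol: inside the margin.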